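The open-chain molecule is an amidine carbon bearing an imine nitrogen and an amino group, joined through a methylene group to an alkene whose far carbon carries two amino groups. The product holds a three-membered carbon ring with the imine outside it and a carbon bearing three amino groups: `[H]/N=[C:7](\C[CH:4]=[C:5](N)N)[NH2:8]>>[H]/N=[C:7]1\C[C@@H:4]1[C:5](N)(N)[NH2:8]`. C7-C4 forms, C5-N8 forms and C7-N8 breaks, while C5-C4 drops to a single bond.

In the order reactant end of the path, transition state, product end, the bonds that change have these Wiberg orders (IAO basis, at B3LYP-D3(BJ)/def2-SVP): C7-C4 0.01, 0.65, 0.98; C5-N8 0.01, 0.80, 0.99; C7-N8 1.17, 0.69, 0.00; C5-C4 1.66, 1.00, 0.94. C5-N8 joins the amino nitrogen of the amidine to the diamino carbon of the alkene, and C7-N8 is the bond that holds this nitrogen to the amidine carbon in the open chain; among the bonds that form or break the one furthest along at the transition state is C5-N8, which forms, at 81% of its change in bond order; the one least far along is C7-N8, which breaks, at 41%. Over the bonds that form or break (C7-C4, C5-N8 and C7-N8), and not over those that only change their order, the synchronicity at the transition state comes to 0.83; at 1 all of them would have gone through the same share of their change in bond order. C7-N8 makes up 53% of the stretching of the three forming and breaking bonds in the transition state's imaginary mode (493i cm-1): the largest share.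

The IAO charges on the labelled atoms, at B3LYP-D3(BJ)/def2-SVP, in e, again at the reactant end of the path, the transition state and the product end: C7 0.27, 0.25, 0.18; N8 -0.49, -0.32, -0.57; C5 0.22, 0.34, 0.34; C4 -0.31, -0.30, -0.17. N8 is the nitrogen of the amino group that travels from the amidine carbon to the diamino carbon, and in the ring of four reacting atoms it stands between these two carbons; at the transition state N8 is more positive than at the reactant end of the path, by 0.17 e, and than at the product end, by 0.25 e. Reactant end of the path, transition state, product end: in that order, the sum of the Wiberg orders of the changing bonds that end at one atom: N8 (C5-N8 and C7-N8): 1.18, 1.49, 0.99, the transition state's the highest of the three. Of every 100 labelled nitrogen and oxygen atoms, in the steps computed for this set as this one was, that have two or more changing bonds and are more positive at the transition state than at either end of the path, the sum of these bonds' orders is highest at the transition state, by 0.10 or more against both ends, in 97, neither highest nor lowest by that much in 2, and lowest in 1; N8 is one of the 97 with the highest sum at the transition state. For the migration of the amino group with closure of the three-membered ring at C7-C4, the calculation gives a barrier in electronic energy above the minimum at the reactant end of the path at ωB97M-V/def2-TZVP//B3LYP-D3(BJ)/def2-SVP in the gas phase that comes to 76.5 kcal/mol.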